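Let us put the step on the board: `c1cc(ccc1CNC(=O)c1c(O)c(n(c([C@H]2[N:6](CCC2)C)n1)C)=O)F.[CH3:4][Br:8]>>Oc1c(C(NCc2ccc(cc2)F)=O)nc([C@H]2[N+:6](CCC2)([CH3:4])C)n(c1=O)C.[Br-:8]`. The substrate holds a saturated five-membered ring with one nitrogen. That nitrogen is N6, and it has three carbon neighbours: a methyl group and two ring carbons, one of which carries the heterocycle with the amide side chain. In the bromomethane, C4 carries three hydrogens and Br8. On the right, N6 has four carbon neighbours and a formal positive charge, and Br8 stands alone as bromide. So N6-C4 forms and C4-Br8 breaks.

What happens here is a halide displacement at carbon by a tertiary amine.

How high is the barrier of this step? Does the number change when we change the kind of energy? And does it change when we count from somewhere else?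

We begin by fixing our convention: values are gas-phase electronic energy, counted from the isolated molecules, unless noted. Energies and geometries stem from OrbMol v2 (a neural network potential). For the saddle point of this step, the calculation gives a barrier of 24.5 kcal/mol in electronic energy above the separate molecules. The barrier belongs to one initial conformer.

Now we leave the bare electronic energy. In the treatment of low modes after Grimme, each vibration's entropy lies between that of a harmonic oscillator and that of a free rotor, the softer the vibration the closer to the rotor, while zero-point energy and enthalpy stay harmonic. Computed this way, this step carries a barrier of 37.8 kcal/mol in free energy (low modes after Grimme, at 298 K and 1 atm) above the separated molecules. In free energy, the barrier from the separated molecules is 13.3 kcal/mol above its value in electronic energy.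

From where do we count? We change the zero and go back to the bare electronic energy. The saddle point now shows a barrier of 26.9 kcal/mol in electronic energy above the complex of both partners. From the two partners' complex the electronic barrier is 2.4 kcal/mol higher than from the separated molecules. We turn once more to free energy. There the saddle point shows a barrier of 30.6 kcal/mol in free energy above the two partners' complex. The potential imitates ωB97M-V/def2-TZVPD.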